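Which bonds have to be made and broken in `COC(=O)[CH-:4][S@+:7](C)[CH2:6][C:5](Cl)=[CH2:2]>>COC(=O)[C@@H:4]([CH2:2][C:5](Cl)=[CH2:6])[S:7]C`, and how high is the barrier of this step?

Two bonds carry the answer: C2-C4 forms and C6-S7 breaks. As drawn, from left to right, this step is a [2,3]-sigmatropic rearrangement of an allylic sulfonium or ammonium ylide.

Take the reactant atom by atom. C4 carries the formal negative charge, one hydrogen and the methyl ester group, and it is joined to S7. S7 carries the formal positive charge and has three bonds: to C4, to a methyl group and to C6. The drawing gives S7 a defined configuration. C6 is a methylene group between S7 and C5. C5 bears a chlorine atom, with a single bond to C6 and a double bond to C2. C2 is the terminal methylene carbon of that double bond. The molecule as a whole is neutral, and its two formal charges stand on the bonded atoms C4 and S7.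

The reacting atoms run along the chain C4, S7, C6, C5, C2, and the new bond C2-C4 joins the two ends of that chain. C6-S7 breaks in the same step. C5-C6 rises to a double bond, and C2-C5 drops to a single bond.

The product is neutral at every atom. C4 now bears its hydrogen, the ester group, S7 with its methyl group, and C2, and the drawing gives C4 a defined configuration. S7 is a neutral sulfur with two bonds, and the chlorine-bearing C5 now carries its double bond to the terminal methylene carbon C6.

B3LYP-D3(BJ)/def2-SVP, gas phase, for energies, geometries and harmonic frequencies alike; in this class one molecule passes through the saddle point, and both barriers count from the reactant at its lowest located minimum. Vibrations keep half a quantum each even at absolute zero: the zero-point energy; its change on the way to the saddle point goes into the barrier. The barrier goes from 7.8 kcal/mol in electronic energy to 6.8 kcal/mol with zero-point energy: by -1.0 kcal/mol. 31 reactions of the class are counted: their median correction is -0.8 kcal/mol, and four of five run from -1.2 kcal/mol to -0.5 kcal/mol. What to try on a further reaction of the class: take off 0.8 kcal/mol, allow a margin of 0.4 kcal/mol; at least four cases in five stayed inside that. Here: 7.0 kcal/mol with the median correction, 6.8 kcal/mol by the calculation: 0.2 kcal/mol apart, inside the margin.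

How often such an estimate holds was counted on some computed cases of the class; for further cases it may hold less often.

On the same geometries the more reliable ωB97M-V/def2-TZVP gives this step an electronic barrier of 16.5 kcal/mol.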